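Let us put the whole step on the board and look at what sits on each reacting atom: `C/[N+:6]([CH2-:9])=[CH:2]/[C:8](C)=O.C/[CH:1]=[CH:3]/C>>C[N:6]1[CH2:9][C@H:3](C)[C@@H:1](C)[C@H:2]1[C:8](C)=O`. In the left partner, N6 carries a methyl group and is bonded to C9 and C2. C9 is a methylene end, holding two hydrogens besides its bond to N6. C2 is doubly bonded to N6 and holds one hydrogen and C8, a carbonyl carbon that bears a methyl group of its own. In the right partner, C1 and C3 are joined by a double bond, and each of them carries one hydrogen and one methyl group.

As drawn, from left to right, this step is a 1,3-dipolar cycloaddition of an azomethine ylide to an alkene.

Now the bonds. The drawing has C2-C1 forming and C9-C3 forming: two new bonds, one to each end of the alkene. C1-C3 drops to a single bond, and so does C2-N6. The product as drawn holds a five-membered ring with one nitrogen in it, and the carbonyl group stays outside that ring as a substituent. The two new bonds thus start from atoms with different neighbours, and that leaves us things to ask as we go along the path.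

Two conventions for what comes next: here the level is B3LYP-D3(BJ)/def2-SVP in the gas phase, energies are told in electronic energy and a barrier is measured from the complex of the two partners, save where something else is named. Likewise, the charges are IAO charges and the bond orders are of Wiberg's kind, in the IAO basis.

Our eyes go to C2-C1 and C9-C3, the pair of bonds in the making: once 3% of the stretch of the path in which the bonds change lies behind, the electronic energy at B3LYP-D3(BJ)/def2-SVP in the gas phase has come to 4.0 kcal/mol above the complex of the two partners; C2-C1 measures 3.00 Å (bond order 0.04), C9-C3 measures 2.67 Å (0.08).

Where does the transition state lie? The transition state is reached at 34% of the stretch of the path in which the bonds change. There the carbonyl group on C2 is s-cis: its oxygen lies on the same side of its bond to C2 as the double bond to N6.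

How high does the path climb to reach that point? The calculation gives a 10.1 kcal/mol barrier above the complex of the two partners, in electronic energy at B3LYP-D3(BJ)/def2-SVP in the gas phase. Beside it stands a 14.0 kcal/mol barrier above the complex of the two partners, in electronic energy at ωB97M-V/def2-TZVP//B3LYP-D3(BJ)/def2-SVP in the gas phase.

How far have the two forming bonds come at that point? The two forming bonds have made 32% of their change in bond order at the transition state, on average: by that measure (under 40% early, over 60% late) it is early; where it lies on the way, in per cent of the stretch, is another measure.

Do C2-C1 and C9-C3 change together, or one after the other? Along the path C2-C1 lags behind C9-C3. Bond by bond, C9-C3 has made half of its change by 38% of the stretch of the path in which the bonds change, and C2-C1 has made half of its change by 62% of that stretch. The path runs in one stage.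

We return to C2-C1 and C9-C3: once 75% of the stretch of the path in which the bonds change lies behind, the electronic energy at B3LYP-D3(BJ)/def2-SVP in the gas phase has come to 9.1 kcal/mol below the complex of the two partners; C2-C1 measures 2.18 Å (bond order 0.62), C9-C3 measures 1.58 Å (0.93). The point at 75% of that stretch is not the path's end: its energy stands 31.0 kcal/mol above the minimum at the product end of the path. The step has a reaction energy that comes to -40.1 kcal/mol between the minima at the two ends of the path, in electronic energy at B3LYP-D3(BJ)/def2-SVP in the gas phase.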